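`CO[C@H:9](C)[CH2:3][S@:1](C)=[O:5]>>CO[C:9](C)=[CH2:3].C[S:1][OH:5]`

`C[S@@:1](=[O:5])[CH2:3][CH:9]1CCCC1>>C[S:1][OH:5].C1CC[C:9](=[CH2:3])C1`

Read from left to right, both reactions drawn here are of one class: each is a sulfoxide syn elimination.

Both reactions share one core: a sulfoxide whose sulfur S1 carries a methyl group and the oxygen O5, with the methylene carbon C3 also on S1 and the carbon C9 bonded to C3 and bearing the hydrogen H9. H9 passes from carbon to oxygen: H9-O5 forms, H9-C9 breaks, C3-S1 breaks, S1-O5 drops to a single bond, and C9-C3 rises to a double bond. The group that is changed is the one on S1, an atom that loses a bond, and it contains C3 and C9. The 2-methoxypropyl member has a methoxy group and a methyl group on C9, an atom that loses a bond. In the cyclopentylmethyl member, C9 is a ring atom. That member's ring has five carbons. Each reaction gives methanesulfenic acid, with S1 bonded to O5 and O5 to the former H9, and an alkene with a methylene end at C3: C9 keeps its methoxy and methyl groups in one and its ring in the other.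

Every barrier below is an electronic energy at B3LYP-D3(BJ)/def2-SVP; which barrier is the lower is said only for gaps over 1.0 kcal/mol; the geometries come from the gas phase for both media; both members' barriers are counted from the reactant at its lowest located minimum. In the gas phase, the 2-methoxypropyl member has a barrier of 27.4 kcal/mol and the cyclopentylmethyl member one of 24.0 kcal/mol: the cyclopentylmethyl member has the lower barrier, by 3.4 kcal/mol. In a conductor-like polarizable continuum model of toluene one finds a barrier of 28.6 kcal/mol for the 2-methoxypropyl member and of 25.9 kcal/mol for the cyclopentylmethyl member; the cyclopentylmethyl member's is the lower by 2.7 kcal/mol. The change from the gas phase to the conductor-like model of toluene moves the 2-methoxypropyl member's barrier by +1.2 kcal/mol and the cyclopentylmethyl member's by +1.9 kcal/mol; the cyclopentylmethyl member's barrier less the 2-methoxypropyl member's makes a gap of -3.4 kcal/mol before the change and of -2.7 kcal/mol after, a move of 0.7 kcal/mol. Among 74 counted pairs that 69 reactions of the class form, a single barrier moves by a median of 1.0 kcal/mol, the gap of a pair by a median of 0.3 kcal/mol, signs left aside; eight of ten gaps stay within 0.8 kcal/mol; the order that is called in the gas phase, in 59 pairs, stands in the conductor-like model of toluene in 54, is turned round in none and is too close to call in 5; this pair is one of those counted. Where a further pair of the class comes in, the gap in the conductor-like model of toluene is estimated as the gap in the gas phase, plus or minus 0.8 kcal/mol in eight cases of ten; a single barrier is another matter: its median move, 1.0 kcal/mol, is at least twice the gap's, 0.3 kcal/mol; these numbers leave aside how near the continuum model comes to the truth. With 0.7 kcal/mol, the move of this pair's gap lies within the allowance of 0.8 kcal/mol; the pair's order holds: the cyclopentylmethyl member has the lower barrier in the gas phase and in the conductor-like model of toluene.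

How often such an estimate holds was counted on some computed cases of the class; for further cases it may hold less often.

Outside that comparison, on the same geometries, the more reliable ωB97M-V/def2-TZVP gives gas-phase barriers of 39.7 kcal/mol for the 2-methoxypropyl member and 37.4 kcal/mol for the cyclopentylmethyl member.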